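I start with the drawing: `CO[C:5]([CH:9]=[CH2:7])=[CH2:8].O=C1C[C:3](=[CH2:1])C(=O)O1>>CO[C:5]1=[CH:9][CH2:7][C@@:3]2(CC(=O)OC2=O)[CH2:1][CH2:8]1`. C5 carries the methoxy group, and it stands between C8 and C9. C7 and C8 are the two methylene ends of this molecule. In the other molecule, C3 belongs to a five-membered ring that holds two carbonyl groups and one ring oxygen. One carbonyl carbon is bonded directly to C3. C1 is the methylene end on C3.

Now I commit to the bonds. C7-C3 forms and C8-C1 forms. C3-C1 drops to a single bond. C7-C9 drops to a single bond, and so does C5-C8. C9-C5 rises to a double bond. A new six-membered ring closes, and C3 becomes a spiro carbon.

The step drawn here, read from left to right, is a Diels-Alder reaction.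

How high should the climb be? The forecaster reasoned that the methoxy group would push electron density into the diene. It reasoned that the adjacent carbonyl would make the methylene strongly electron-poor. That pairing should let the new bonds form readily. The forecaster judged that the fully substituted spiro carbon would raise the barrier above that of a simple monosubstituted alkene. It expected a barrier well below an unactivated one but not a tiny one.

And the energy of the whole step? The forecaster reasoned that two carbon-carbon pi bonds would become two sigma bonds. It expected a strongly downhill step. It thought the lost conjugation between methylene and carbonyl would trim the gain slightly.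

Now I fix my convention. Unless something else is named, an energy here is an electronic energy at ωB97M-V/def2-TZVP on geometries from B3LYP-D3(BJ)/def2-SVP in the gas phase, and a barrier is counted from the separated molecules. The transition state computed for this step is the exo one; the endo one lies lower in energy.

I begin with the bare saddle point, which has a barrier in electronic energy above the separated molecules at ωB97M-V/def2-TZVP//B3LYP-D3(BJ)/def2-SVP in the gas phase that comes to 16.6 kcal/mol. On the height of the climb, the blind forecast of 17.0 kcal/mol for the barrier in electronic energy above the separated molecules at ωB97M-V/def2-TZVP//B3LYP-D3(BJ)/def2-SVP in the gas phase lies 0.4 kcal/mol over the calculated value and counts as a hit.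

Next I go through the other kinds of energy, one at a time. Zero-point energy is the vibrational energy that a molecule keeps even in its lowest state. Adding it, I get a barrier in electronic energy with zero-point energy above the separated molecules at ωB97M-V/def2-TZVP//B3LYP-D3(BJ)/def2-SVP in the gas phase that comes to 18.2 kcal/mol. For enthalpy I write down a barrier in enthalpy above the separated molecules at ωB97M-V/def2-TZVP//B3LYP-D3(BJ)/def2-SVP in the gas phase that comes to 17.6 kcal/mol. Free energy comes next, and I note a barrier in free energy (harmonic, 1 atm) above the separated molecules at ωB97M-V/def2-TZVP//B3LYP-D3(BJ)/def2-SVP in the gas phase that comes to 31.2 kcal/mol. With the low modes treated after Grimme, I have a barrier in free energy (low modes after Grimme, 1 atm) above the separated molecules at ωB97M-V/def2-TZVP//B3LYP-D3(BJ)/def2-SVP in the gas phase that comes to 32.0 kcal/mol. The standard state is my last switch, and it gives a barrier in free energy (low modes after Grimme, 1 M) above the separated molecules at ωB97M-V/def2-TZVP//B3LYP-D3(BJ)/def2-SVP in the gas phase that comes to 30.1 kcal/mol. The harmonic treatment has its counterpart in a barrier in free energy (harmonic, 1 M) above the separated molecules at ωB97M-V/def2-TZVP//B3LYP-D3(BJ)/def2-SVP in the gas phase that comes to 29.3 kcal/mol.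

Now the starting point. A second count gives a barrier in electronic energy above the complex of the two partners at ωB97M-V/def2-TZVP//B3LYP-D3(BJ)/def2-SVP in the gas phase that comes to 21.6 kcal/mol. The same start in free energy gives a barrier in free energy (low modes after Grimme, 1 M) above the complex of the two partners at ωB97M-V/def2-TZVP//B3LYP-D3(BJ)/def2-SVP in the gas phase that comes to 24.1 kcal/mol. Counted from the complex of the two partners the barrier in electronic energy at B3LYP-D3(BJ)/def2-SVP in the gas phase is 6.6 kcal/mol higher than counted from the separated molecules. One caution: in a basis of this size each partner borrows the other's basis functions once the two are close, which lowers the complex and the transition state by a few kcal/mol against the separated molecules (basis-set superposition).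

Where does the step lead? The path has a -30.2 kcal/mol reaction energy in electronic energy between the minima at the two ends of the path at B3LYP-D3(BJ)/def2-SVP in the gas phase. The same minima have a -33.1 kcal/mol reaction energy in electronic energy between the minima at the two ends of the path at ωB97M-V/def2-TZVP//B3LYP-D3(BJ)/def2-SVP in the gas phase. The two sides have a -48.5 kcal/mol reaction energy in electronic energy between the separate, relaxed molecules of the two sides at ωB97M-V/def2-TZVP//B3LYP-D3(BJ)/def2-SVP in the gas phase. The blind forecast of -38.0 kcal/mol for the reaction energy in electronic energy between the separate, relaxed molecules of the two sides at ωB97M-V/def2-TZVP//B3LYP-D3(BJ)/def2-SVP in the gas phase lies 10.5 kcal/mol over the calculated value.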